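Start with the groups on and next to the reacting atoms in `CC(C)/[CH:1]=[S+:4]/[O-:5].Fc1c(F)c(F)c([CH:7]=[CH2:3])c(F)c1F>>CC(C)[C@H:1]1[S:4][O:5][CH2:3][C@H:7]1c1c(F)c(F)c(F)c(F)c1F`. As drawn, from left to right, this step is a 1,3-dipolar cycloaddition of a sulfine (a thiocarbonyl oxide) to an alkene. In the sulfine `CC(C)/[CH:1]=[S+:4]/[O-:5]`, C1 carries an isopropyl group and one hydrogen, and a double bond joins it to S4. S4 bears a formal positive charge and is bonded to O5, which bears a formal negative charge. The three atoms C1, S4 and O5 make up the dipole, with a carbon at one end and an oxygen at the other. The alkene `[CH2:3]=[CH:7]c1c(F)c(F)c(F)c(F)c1F` has two different ends. C3 is a plain methylene end with two hydrogens. C7 carries one hydrogen and a benzene ring with fluorine on all five remaining ring positions, so two of those fluorines stand on the ring carbons right beside the carbon bound to C7. Which end of the alkene goes to which end of the sulfine? As drawn, the two new bonds are C1-C7 and O5-C3, so the carbon with the isopropyl group is joined to the carbon with the fluorinated ring, and the oxygen goes to the methylene end. C1-S4 drops to a single bond, and C7-C3 drops to a single bond. S4 takes part in no new bond; it stays bonded to O5, and the two formal charges are gone. The product `CC(C)[C@H:1]1[S:4][O:5][CH2:3][C@H:7]1c1c(F)c(F)c(F)c(F)c1F` is a neutral five-membered ring with sulfur and oxygen side by side, and C1 and C7 are now neighbouring stereocentres, each bearing one hydrogen and its original group. The transition state is endo, with the reacting atoms in a ring of five atoms. Barriers from the separated molecules, in electronic energy, in the gas phase, on geometries optimised at B3LYP-D3(BJ)/def2-SVP. 5.1 kcal/mol at B3LYP-D3(BJ)/def2-SVP, 17.4 kcal/mol at ωB97M-V/def2-TZVP: this step's barrier moves by +12.3 kcal/mol between the two. Over 423 steps of the class, computed alike, that change has a median of +11.7 kcal/mol; its middle eight tenths run from +10.7 kcal/mol to +12.6 kcal/mol: this step lies inside that span. A next step of this class computed alike: its barrier at B3LYP-D3(BJ)/def2-SVP plus the class's median, give or take 1.0 kcal/mol, is what to expect at ωB97M-V/def2-TZVP: it held in eight of ten or more of these steps. On this step itself 5.1 kcal/mol with the median added gives 16.8 kcal/mol, 0.6 kcal/mol from the 17.4 kcal/mol at ωB97M-V/def2-TZVP: within that allowance.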